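Let us put the step on the board and stand at the reactant end of the path, with the ring shut: `O=[C:7]1[CH:2]=[C:6](C(F)(F)F)[C@H:4]1c1ccco1>>O=[C:7]=[CH:2]/[C:6](C(F)(F)F)=[CH:4]\c1ccco1`. As drawn, from left to right, this step is an electrocyclic ring opening of a cyclobutenone to a vinylketene.

Take the left-hand structure and go slowly. It holds a four-membered ring, all carbon, with a carbonyl oxygen outside the ring. We walk round the ring by the labels. C7 carries the oxygen. C2 bears one hydrogen and is joined to C6 by the drawn double bond. C6 carries the trifluoromethyl group. C4 bears one hydrogen and the furan ring, attached through the carbon next to the furan oxygen, and C4 is a stereocentre in the drawing. C4 then closes the ring back to C7.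

Now the right-hand structure. The ring is gone, and we have an open chain that runs from the oxygen through C7, C2, C6 and C4 to the furan ring. C7 has two double bonds, one to oxygen and one to C2. C6 and C4 are joined by a double bond. The trifluoromethyl group is on C6 and the furan ring is on C4, as they were on the left.

So four bonds change between our two drawings. C7-C4 breaks. C7-C2 rises to a double bond. C6-C4 rises to a double bond. C2-C6 drops to a single bond.

That leaves us with questions for the calculation. Does the path pause at an intermediate? Where along it does the transition state lie? How high is the barrier to giving up C7-C4? And how do the two ends of the path compare?

We need a convention for any height we write up: barriers are counted from the minimum at the reactant end of the path; unless something else is named they are given in electronic energy, in the gas phase, at B3LYP-D3(BJ)/def2-SVP. By bond order is meant the Wiberg bond order in the IAO basis, by charge the IAO charge.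

Our eye goes to C7-C4, the ring bond joining the carbonyl carbon to the carbon that bears the furan ring. At 24% of the stretch of the path in which the bonds change the electronic energy at B3LYP-D3(BJ)/def2-SVP in the gas phase is 16.4 kcal/mol above the minimum at the reactant end of the path, with C7-C4 at 1.86 Å (bond order 0.69).

Where along that stretch does this bond pass the midpoint of its change? C7-C4 reaches half of its change at 48% of the stretch of the path in which the bonds change.

Does an intermediate interrupt the path? The path runs in one stage.

Next we look for the saddle point. Where does the transition state lie? The transition state lies at 55% of the stretch of the path in which the bonds change. Judged by how far the bond changes have come, the transition state is central.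

How high is it? The calculation gives a barrier in electronic energy above the minimum at the reactant end of the path at B3LYP-D3(BJ)/def2-SVP in the gas phase that comes to 24.6 kcal/mol. Beside it we place a barrier in electronic energy above the minimum at the reactant end of the path at ωB97M-V/def2-TZVP//B3LYP-D3(BJ)/def2-SVP in the gas phase that comes to 28.8 kcal/mol.

Now we return to the same ring bond, at that saddle point. At 55% of the stretch of the path in which the bonds change the electronic energy at B3LYP-D3(BJ)/def2-SVP in the gas phase is 24.6 kcal/mol above the minimum at the reactant end of the path, with C7-C4 at 2.14 Å (bond order 0.39).

At 55% of that stretch the path is not yet at its end: the energy there lies 37.9 kcal/mol above the minimum at the product end of the path. The step has a -13.3 kcal/mol reaction energy in electronic energy between the minima at the two ends of the path at B3LYP-D3(BJ)/def2-SVP in the gas phase.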